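The ring of atoms in which the bonds change can be read from the reaction as drawn, `Cl[c:2]1o[cH:3][cH:6][cH:9]1.FC(F)[CH:4]=[O:5]>>FC(F)[C@H:4]1[C@:2]2(Cl)O[C@@H:3]([CH:6]=[CH:9]2)[O:5]1`. At the saddle point this ring has six atoms, C2, C9, C6, C3, O5 and C4, and the saddle point is endo. The step drawn here, read from left to right, is a hetero-Diels-Alder reaction of a diene with a heterodienophile.

In the five-membered ring of `Cl[c:2]1[cH:9][cH:6][cH:3]o1`, C2 carries the chlorine and is bonded to the ring oxygen; C3 is bonded to that same oxygen on its other side. In `[O:5]=[CH:4]C(F)F`, C4 is the carbonyl carbon, it carries the difluoromethyl group, and O5 is its oxygen. Two bonds form. C2-C4 closes between the carbon that bears the chlorine and the carbonyl carbon, and C3-O5 closes between the other carbon next to the ring oxygen and the carbonyl oxygen. C4-O5 drops to a single bond. Within the former five-membered ring, C2-C9 and C6-C3 drop to single bonds, and C9-C6 rises to a double bond. In the product, `FC(F)[C@@H:4]1[O:5][C@@H:3]2[CH:6]=[CH:9][C@@:2]1(Cl)O2`, the ring oxygen bridges C2 and C3, and C2 still carries the chlorine.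

The structures show which bonds change; they show no energy. The saddle point and the minima on both sides were optimised at B3LYP-D3(BJ)/def2-SVP, and each other level in this discussion is a single point on those geometries. Here the level is B3LYP-D3(BJ)/def2-SVP in the gas phase, energies are told in electronic energy and a barrier is measured from the separated molecules, save where something else is named. How far does the barrier differ at PBE0-D3(BJ)/def2-TZVP, and how far at ωB97X-D/6-311+G(d,p)? What is the barrier at each of the three levels? Which sign does the reaction energy take at each?

The shifts come level by level, in the order just named. From B3LYP-D3(BJ)/def2-SVP to PBE0-D3(BJ)/def2-TZVP//B3LYP-D3(BJ)/def2-SVP the barrier, counted from the separated molecules, moves by 0.1 kcal/mol: the two values count as about the same; both barriers are in electronic energy in the gas phase. From B3LYP-D3(BJ)/def2-SVP to ωB97X-D/6-311+G(d,p)//B3LYP-D3(BJ)/def2-SVP the barrier, counted from the separated molecules, rises by 3.7 kcal/mol; both barriers are in electronic energy in the gas phase.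

For the step as drawn, on the geometries optimised at B3LYP-D3(BJ)/def2-SVP, the saddle point's and those of the minima on both sides, the barrier in electronic energy above the separated molecules in the gas phase comes to 16.2 kcal/mol at B3LYP-D3(BJ)/def2-SVP, 16.1 kcal/mol at PBE0-D3(BJ)/def2-TZVP and 19.9 kcal/mol at ωB97X-D/6-311+G(d,p).

Now the two sides of the step, `Clc1ccco1` and `O=CC(F)F` on the left and `FC(F)[C@@H]1O[C@@H]2C=C[C@@]1(Cl)O2` on the right. The calculation gives a reaction energy that comes to -1.3 kcal/mol between the separate, relaxed molecules of the two sides, in electronic energy at B3LYP-D3(BJ)/def2-SVP in the gas phase. Next comes a reaction energy that comes to -5.3 kcal/mol between the separate, relaxed molecules of the two sides, in electronic energy at PBE0-D3(BJ)/def2-TZVP//B3LYP-D3(BJ)/def2-SVP in the gas phase. The third value is a reaction energy that comes to -2.5 kcal/mol between the separate, relaxed molecules of the two sides, in electronic energy at ωB97X-D/6-311+G(d,p)//B3LYP-D3(BJ)/def2-SVP in the gas phase.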